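Question: for the fragmentation `NO[C:8](N)([OH:1])[CH2:2]O>>O[CH3:2].NO[C:8](N)=[O:1]`, how high is the barrier, how long are the bonds to the moving hydrogen at the saddle point, and where on the path does that saddle point lie?

The forecaster could see the drawn structures, the list of bonds that change, the method and the medium. It could see no energy, no length and no bond order. The structures say this much. In the reactant `NO[C:8](N)([OH:1])[CH2:2]O`, the carbon C8 carries four substituents: an amino group, an aminooxy group, the hydroxyl group with O1 and H1, and the hydroxymethyl group that begins at C2. On the way to the products, H1-O1 breaks, C2-C8 breaks and C2-H1 forms. C2 then leaves with its own hydroxyl group as `[CH3:2]O`, and C8 stays in `NO[C:8](N)=[O:1]`, where C8-O1 rises to a double bond. The reacting atoms O1, H1, C2 and C8 make up a ring of four atoms at the transition state.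

The forecaster reasoned that a hydrogen shift through so small a ring would be costly. It thought that the hydrogen would have to pass between O1 and C2 with poor overlap. It also thought that C2-C8 would have to stretch greatly while the carbonyl group was still to come. Two features were expected to ease the cost. The forecaster argued that the amino and aminooxy groups on C8 would feed lone-pair density into the growing carbonyl group and would pull the saddle point down. The forecaster assumed that the hydroxyl group on C2 would steady some carbanion-like character there. Even with this help the barrier was expected to stay high. For the geometry, the forecaster pictured H1-O1 as stretched but still partly intact, and it pictured C2-H1 as still long. The forecaster judged that bond breaking and bond making would be roughly balanced, so it expected a saddle point in the middle of the path.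

Now the calculation, beginning with the geometry. The hydroxyl bond starts with H1-O1 at 0.97 Å at the reactant end of the path, and the optimised saddle point has H1-O1 at 1.15 Å at the transition state. On this bond: the forecast of 1.24 Å for H1-O1 was 0.09 Å too long, which counts as a hit. The bond from the hydrogen to carbon is found with C2-H1 at 1.64 Å, against C2-H1 at 1.11 Å at the product end of the path. The blind forecast of 1.48 Å for C2-H1 at the transition state was 0.16 Å too short. The carbon-carbon bond goes from C2-C8 at 1.54 Å at the reactant end of the path to C2-C8 at 2.26 Å at the transition state.

The next question is how far each bond has come. A note on terms: the charges are IAO charges and the bond orders are of Wiberg's kind, in the IAO basis, at B3LYP-D3(BJ)/def2-SVP. By this count C2-C8 has covered 73% of the way to its product bond order at the transition state, while H1-O1 has covered 48% of the way to its product bond order. For the new bond, C2-H1 has covered 27% of the way to its product bond order. The breaking bonds are thus further ahead of the forming bond than the forecaster's guess of a rough balance implied. Over all of them, the three forming and breaking bonds have made 49% of their change in bond order on average. As to where the saddle point lies, the blind forecast that the transition state would be central holds: the saddle point is central.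

The charges show what happens at the departing carbon: the computed values are -0.07 e on C2 at the reactant end of the path and -0.38 e on C2 at the transition state. On the carbon that stays there are 0.47 e on C8 at the reactant end of the path and 0.59 e on C8 at the transition state.

What remains is the energy. The convention is stated once: what follows is electronic energy at ωB97M-V/def2-TZVP on geometries from B3LYP-D3(BJ)/def2-SVP in the gas phase wherever nothing else is named, with each barrier counted from the minimum at the reactant end of the path. Between its two ends the step has a reaction energy of -20.7 kcal/mol in electronic energy between the minima at the two ends of the path at ωB97M-V/def2-TZVP//B3LYP-D3(BJ)/def2-SVP in the gas phase. The climb to the ring of four atoms comes out as a barrier of 68.8 kcal/mol in electronic energy above the minimum at the reactant end of the path at ωB97M-V/def2-TZVP//B3LYP-D3(BJ)/def2-SVP in the gas phase. Against this number, the blind forecast of 62.0 kcal/mol for the barrier in electronic energy above the minimum at the reactant end of the path at ωB97M-V/def2-TZVP//B3LYP-D3(BJ)/def2-SVP in the gas phase was 6.8 kcal/mol too low.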